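The fluoro member is drawn as `CC(C)(F)[C:7]#[CH:9].C[S:6][OH:8]>>CC(C)(F)[C:7](=[CH2:9])[S@:6](C)=[O:8]`, and the 3-chlorophenyl member as `CC(C)(c1cccc(Cl)c1)[C:7]#[CH:9].C[S:6][OH:8]>>CC(C)(c1cccc(Cl)c1)[C:7](=[CH2:9])[S@@:6](C)=[O:8]`. The pair shown is made of two reactions of a single class: from left to right as drawn, a syn addition of a sulfenic acid to an alkyne over five centres, giving the vinyl sulfoxide each time.

The two reactions have their sulfenic acid partner in common: S6 bears a methyl group and is bonded to O8, which carries H8. The other molecule on the left-hand side of each reaction is a terminal alkyne, with C7 triple-bonded to C9. C9 bears one hydrogen of its own, and C7 is bonded to a carbon that carries two methyl groups. The right-hand side of each reaction is one molecule that holds the atoms of both partners. It has two bonds that the left-hand side lacks: C9-H8 forms, placing H8 on the terminal carbon, and C7-S6 forms, joining sulfur to the inner alkyne carbon. O8-H8 breaks, which leaves O8 on sulfur with no hydrogen. C9-C7, triple on the left-hand side, is a double bond on the right-hand side, with C9 as a methylene end, and the sulfur-oxygen link is drawn double there. The one group that is changed is the remaining substituent of the carbon next to C7: fluorine in the fluoro member, a 3-chlorophenyl ring in the 3-chlorophenyl member. On both sides of each reaction that group stands on this carbon, outside the atoms whose bonds change, two bonds from C7 and three from C9.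

Neither the level nor the medium changes: each number is a reaction energy at B3LYP-D3(BJ)/def2-SVP in the gas phase; a difference of 1.0 kcal/mol or less is too close to call; above that, the lower reaction energy is the more negative or less positive one; the structures of reactants and products were optimised once, at B3LYP-D3(BJ)/def2-SVP, and their harmonic frequencies come from that level too; both reaction energies are defined alike: the difference between the separate, relaxed molecules of the two sides, with the left-hand side subtracted; the zero-point-corrected energy of a molecule is its electronic energy together with what its harmonic vibrations hold at absolute zero. Taken in electronic energy, the reaction energy is -29.9 kcal/mol in the fluoro member's case and -27.6 kcal/mol in the 3-chlorophenyl member's: a difference of 2.3 kcal/mol, and the fluoro member lies lower. In the zero-point-corrected energy, -27.1 kcal/mol is computed as the reaction energy of the fluoro member, -24.5 kcal/mol as that of the 3-chlorophenyl member: the fluoro member is lower in reaction energy by 2.6 kcal/mol. Subtracting the fluoro member's reaction energy from the 3-chlorophenyl member's gives the energy of a formal exchange: the 3-chlorophenyl member's reaction forwards, the fluoro member's backwards. From electronic energy to the zero-point-corrected energy, +2.8 kcal/mol is the shift of the fluoro member's reaction energy and +3.1 kcal/mol that of the 3-chlorophenyl member's: the difference goes from +2.3 kcal/mol to +2.6 kcal/mol, a change of 0.3 kcal/mol. From 172 reactions of this class 217 pairs were formed and counted: one reaction energy shifts by 2.9 kcal/mol and a pair's difference by 0.1 kcal/mol (median sizes); in eight pairs out of ten the difference changes by 0.2 kcal/mol at most; of 144 pairs with a lower member in electronic energy, that member is still the lower in the zero-point-corrected energy in 143, the other one in none, and the call is too close in 1; that count includes this pair. For one more pair from the class, no correction is applied: the difference in electronic energy is taken over in the zero-point-corrected energy, and eight times out of ten that misses by 0.2 kcal/mol or less; in 143 of the 144 ranked pairs the lower member stays the same; the 0.1 kcal/mol of a difference compares with 2.9 kcal/mol for a reaction energy on its own: at least double; whether the harmonic treatment is right in itself, these counts do not say. This pair: a change of 0.3 kcal/mol in the difference, outside the 0.2 kcal/mol that covers eight pairs in ten; in electronic energy as in the zero-point-corrected energy, the lower reaction energy belongs to the fluoro member.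

How often such an estimate holds was counted on some computed cases of the class; for further cases it may hold less often.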